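What can you say about this barrier before anything is computed for this molecule? Start with the drawings. One partner is `N[C:8](O)=[O:3]`, where C8 carries a nitrogen, an oxygen with its hydrogen, and a double bond to O3. The other partner is `C=[C:4]=[CH:6]C`, a chain in which the middle carbon C4 is doubly bonded on both sides: to a terminal methylene end and to C6, which bears the methyl group. The product is `C=[C:4]1[C:8](N)(O)[O:3][CH:6]1C`, a ring of four atoms as drawn.

Which bonds must change? C4-C8 forms and C6-O3 forms. C6-C4 drops to a single bond, and C8-O3 drops to a single bond too. The methylene end on C4 keeps its double bond and stays outside the ring. At the saddle point the reacting atoms form a ring of four atoms.

Now you look for relatives of this bond change whose barriers are already in hand. What makes them one class?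

The class is defined by the bonds that form and change their bond order (C4-C8 and C6-O3 form, and C6-C4 and C8-O3 change their bond order), by two reactant molecules and by the RGD1 data set, computed anew at B3LYP-D3(BJ)/def2-SVP; nothing else is shared by rule. The numbers of the class are counted over 40 of the reactions of this class from the RGD1 data set that we have computed anew, each with a path of our own that joins its two ends.

Before you hear an energy, you need the convention: what follows is electronic energy at ωB97M-V/def2-TZVP on geometries from B3LYP-D3(BJ)/def2-SVP in the gas phase wherever nothing else is named, with each barrier counted from the complex of the two partners. With that settled, the anchor is a median barrier of the class of 58.0 kcal/mol in electronic energy above the complex of the two partners. Beside it stands a median reaction energy of the class of 8.9 kcal/mol in electronic energy.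

How do you get from there to a number for this pair of molecules? The card makes its own estimate, and you can see at once how it did: the class card's estimate of 57.3 kcal/mol for the barrier in electronic energy above the complex of the two partners at ωB97M-V/def2-TZVP//B3LYP-D3(BJ)/def2-SVP in the gas phase, made without this reaction, came out 9.1 kcal/mol too low. How far off is such an estimate across the set? A leave-one-out count yields a mean absolute error of 12.3 kcal/mol for the card's own estimate of the barrier in electronic energy (the median of the other members), each member left out in turn.

And the case itself, once the path has been followed from end to end? The calculation finds a 66.4 kcal/mol barrier in electronic energy above the complex of the two partners at ωB97M-V/def2-TZVP//B3LYP-D3(BJ)/def2-SVP in the gas phase. From one minimum to the other you have a reaction energy of 11.5 kcal/mol in electronic energy between the minima at the two ends of the path at ωB97M-V/def2-TZVP//B3LYP-D3(BJ)/def2-SVP in the gas phase. As for where on the path the top lies, the saddle point is early.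

The lengths remain. What does the set offer for the two new bonds? For the carbon-carbon contact you find a 10th-percentile C4-C8 length of 1.68 Å at the transition states of the class and a 90th-percentile C4-C8 length of 2.07 Å. For the carbon-oxygen contact there is a median C6-O3 length of 2.13 Å, with a 90th-percentile C6-O3 length of 2.36 Å.

What did the card make of these two distances for our pair? On the carbon-carbon side, the class card's estimate of 1.83 Å for C4-C8 at the transition state, made without this reaction, came out 0.36 Å too short. On the carbon-oxygen side, the class card's estimate of 2.14 Å for C6-O3 at the transition state, made without this reaction, came out 0.29 Å too long. The optimised saddle point of this reaction has 2.19 Å for C4-C8 and 1.85 Å for C6-O3 at the transition state.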